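`COc1cccc(/[CH:5]=[CH:4]/[CH2:1][SiH3:3])c1`

Which groups sit on or next to the reacting atoms? A silyl group sits on C1, and a benzene ring sits on C5, with a methoxy group meta to the chain. The step as drawn is `COc1cccc(/[CH:5]=[CH:4]/[CH2:1][SiH3:3])c1>>COc1cccc([C@H:5]([CH:4]=[CH2:1])[SiH3:3])c1`.

The step drawn here, read from left to right, is a 1,3-silyl shift of an allylsilane.

What is the reactant? It is a three-carbon chain, C5, C4 and C1, joined to the benzene ring through C5. C5 and C4 share the double bond, drawn trans, and each of them bears one hydrogen. C1 is a methylene carbon, a saturated atom with two hydrogens. Si3 bears three hydrogens and has C1 as its one carbon neighbour.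

Which bonds change? Four bonds change, all among C1, C4, C5 and Si3. The Si3-C1 bond breaks and the Si3-C5 bond forms, so the silicon passes from one end of the three-carbon chain to the other. C4-C5 drops to a single bond, and C1-C4 rises to a double bond. C4, the middle atom of the chain, keeps its hydrogen and gains no bond to silicon. Si3 keeps its three hydrogens. No bond of the benzene ring or the methoxy group changes.

What is new in the product, `[CH2:1]=[CH:4][C@H:5]([SiH3:3])c1cccc(OC)c1`? The chain now ends in a vinyl group, with C1 as its methylene end. C5 now bears four different groups: a hydrogen, the silyl group, the vinyl group and the benzene ring. It is a stereocentre, drawn with a defined configuration, and the reactant has no stereocentre.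

The geometries come from B3LYP-D3(BJ)/def2-SVP; the barriers, electronic energies in the gas phase, count from the reactant at its lowest located minimum. This step's barrier reads 48.2 kcal/mol at B3LYP-D3(BJ)/def2-SVP and 46.9 kcal/mol at B3LYP-D3(BJ)/def2-TZVP, a move by -1.3 kcal/mol. For that change the class's median is -1.3 kcal/mol over 138 steps computed alike; eight of ten lie between -1.6 kcal/mol and -0.9 kcal/mol; this step lies inside that span. Add the class's median to a barrier at B3LYP-D3(BJ)/def2-SVP: in eight of ten or more of these steps the sum lay within 0.4 kcal/mol of the barrier at B3LYP-D3(BJ)/def2-TZVP; on a next step of the class allow for as much. For this step the sum is 46.9 kcal/mol and the barrier at B3LYP-D3(BJ)/def2-TZVP 46.9 kcal/mol: 0.0 kcal/mol apart, within the allowance; taken as it is, the barrier at B3LYP-D3(BJ)/def2-SVP misses that at B3LYP-D3(BJ)/def2-TZVP by 1.3 kcal/mol; this step is itself among the 138 steps counted.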